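`O=[N+]([O-])c1ccc([C:6]#[N+:8][CH2-:5])cc1.COC[C:2]#[CH:1]>>COC[C:2]1=[CH:1][CH2:5][N:8]=[C:6]1c1ccc([N+](=O)[O-])cc1`

`O=[N+]([O-])c1ccc([C:6]#[N+:8][CH2-:5])cc1.c1csc([C:2]#[CH:1])c1>>O=[N+]([O-])c1ccc([C:6]2=[N:8][CH2:5][CH:1]=[C:2]2c2cccs2)cc1`

One class holds both reactions shown: taken from left to right as drawn, either one is a 1,3-dipolar cycloaddition of a nitrile ylide to an alkyne.

The methoxymethyl member and the 2-thienyl member share one left-hand partner, the nitrile ylide: a methylene carbon C5 with a formal negative charge, bonded to N8 with a formal positive charge, and N8 triply bonded to C6, which carries a para-nitrophenyl ring. The other partner on the left is in each case a terminal alkyne, with a triple bond C2-C1 and a hydrogen on C1. On the right-hand side stands one molecule, with a ring of five atoms in the order C2, C1, C5, N8, C6. Two bonds are present there that the left-hand side lacks: C6-C2 and C5-C1. No bond is gone outright. C6-N8 is a triple bond on the left and a double bond on the right; C2-C1 likewise is triple on the left and double on the right. The formal charges on C5 and N8 are absent from the right-hand side. The one group that is changed sits on C2, an atom whose bonds change. In the methoxymethyl member it is a methoxymethyl group, attached through its methylene carbon; in the 2-thienyl member it is a thiophene ring, attached through the ring carbon next to sulfur. On the right-hand side the group is still on C2, now a ring atom, singly bonded to C6 and doubly bonded to C1.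

Which member has the lower, that is the more negative, reaction energy is said only for differences above 1.0 kcal/mol; structures are not part of the comparison: reactants and products are the gas-phase ones in both media; either member's reaction energy is a difference between the separate, relaxed molecules of the two sides: right-hand side less left-hand side; the reaction energies compared are electronic ones, from the single level B3LYP-D3(BJ)/def2-SVP. The reaction energies in the gas phase are -96.3 kcal/mol (the methoxymethyl member) and -92.0 kcal/mol (the 2-thienyl member); the methoxymethyl member's reaction energy is the lower of the two, by 4.3 kcal/mol. In a conductor-like polarizable continuum model of toluene, -95.1 kcal/mol is computed as the reaction energy of the methoxymethyl member, -91.1 kcal/mol as that of the 2-thienyl member, so that the methoxymethyl member lies 4.0 kcal/mol lower. Subtracting the methoxymethyl member's reaction energy from the 2-thienyl member's gives the energy of a formal exchange: the 2-thienyl member's reaction forwards, the methoxymethyl member's backwards. The step from the gas phase to the conductor-like model of toluene changes the reaction energy of the methoxymethyl member by +1.2 kcal/mol and that of the 2-thienyl member by +0.9 kcal/mol: the difference goes from +4.3 kcal/mol to +4.0 kcal/mol, a change of 0.3 kcal/mol. From 187 reactions of this class 175 pairs were formed and counted: 0.2 kcal/mol is the median size of a difference's change, 0.6 kcal/mol that of a reaction energy's shift; in eight pairs out of ten the change is 0.3 kcal/mol or less; a lower member is named in the gas phase in 99 pairs; in the conductor-like model of toluene that member stays lower in 93, gives way in none, and the call is too close in 6; this pair is part of that count. For a pair of the class that was not counted, take the difference as it stands in the gas phase and use that value in the conductor-like model of toluene: eight pairs out of ten stay within 0.3 kcal/mol; the ranking is kept in 93 of 99 ranked pairs; for a single reaction energy the median shift is 0.6 kcal/mol, two times the difference's 0.2 kcal/mol or more; agreement between the two settings is counted; the accuracy of the continuum model is a separate matter. Carried over unchanged, this pair's difference would be off by 0.3 kcal/mol, within the 0.3 kcal/mol allowed; the ranking is the same both times: the methoxymethyl member lies lower in the gas phase and in the conductor-like model of toluene.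

How often such an estimate holds was counted on some computed cases of the class; for further cases it may hold less often.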